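How does methane come out of this molecule, and what has to happen to its bonds on the way?

Start at the reactant end of the path, with the reaction as drawn: `O[N:3](/[N:5]=[N:4]\[H])[CH3:1]>>[CH4:1].O[N:3]=[N+:5]=[N-:4]`. Take the left side first. N3 carries three groups: a hydroxyl group, the methyl carbon C1, and N5. N5 is double-bonded to N4, and N4 carries the hydrogen H4. On the right stand two molecules: methane, `C`, and `[N-:4]=[N+:5]=[N:3]O`, a chain of three nitrogens with a formal positive charge on N5 and a formal negative charge on N4. The hydroxyl group appears on both sides, still attached to N3.

Now compare the two sides bond by bond. H4 sits on N4 at the left and on C1 at the right. C1-H4 is therefore a new bond, and N4-H4 breaks. C1-N3 breaks as well, and the methyl group becomes methane with its fourth hydrogen. N3 starts with three single bonds and ends with a single bond to oxygen and a double bond to N5: N3-N5 rises to a double bond. At the transition state the reacting atoms form a ring of five atoms: C1, N3, N5, N4 and H4.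

Three things stay open. Where on the path does the transition state lie? How high is it? Do the bonds change together or one after the other?

Two conventions hold for everything that comes. Barriers are counted from the minimum at the reactant end of the path; unless something else is named they are given in electronic energy, in the gas phase, at B3LYP-D3(BJ)/def2-SVP. Also, the charges are IAO charges and the bond orders are of Wiberg's kind, in the IAO basis.

Look at three distances: H4 to C1, H4 to N4, and C1 to N3. 1% into the stretch of the path in which the bonds change, the electronic energy at B3LYP-D3(BJ)/def2-SVP in the gas phase stands at 20.9 kcal/mol above the minimum at the reactant end of the path; C1-H4 is 2.09 Å long (bond order 0.03), N4-H4 is 1.03 Å long (0.88), C1-N3 is 1.72 Å long (0.86).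

Now move further along the path and watch the same three distances, with their bond orders beside them. 49% into that stretch the energy stands at 51.8 kcal/mol; C1-H4 is 1.68 Å long (bond order 0.19), N4-H4 is 1.09 Å long (0.74), C1-N3 is 2.16 Å long (0.53). At 49% of that stretch the path is not yet at its end: the energy there lies 50.9 kcal/mol above the minimum at the product end of the path. The calculation gives a reaction energy of 0.9 kcal/mol in electronic energy between the minima at the two ends of the path at B3LYP-D3(BJ)/def2-SVP in the gas phase.

Where, then, does the transition state lie? The transition state lies at 59% of the stretch of the path in which the bonds change, and judged by how far the bond changes have come, the transition state is central.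

How high must the molecule go to reach it? The climb comes out as a 54.1 kcal/mol barrier in electronic energy above the minimum at the reactant end of the path at B3LYP-D3(BJ)/def2-SVP in the gas phase. Beside it stands a 62.3 kcal/mol barrier in electronic energy above the minimum at the reactant end of the path at ωB97M-V/def2-TZVP//B3LYP-D3(BJ)/def2-SVP in the gas phase.

What shape does the energy profile have as a whole? The path has a single stage.

That leaves the bonds themselves. Take the three we have followed and ask where each one reaches the middle of its change. C1-N3 is half changed at 52% of the stretch of the path in which the bonds change; C1-H4 is half changed at 62% of that stretch; N4-H4 is half changed at 62% of that stretch.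

And how do they stand to one another at the saddle point itself? At the transition state, C1-N3 is further along than C1-H4, and C1-N3 is further along than N4-H4 at the transition state.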